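The forecaster had the drawn structures, the list of bonds that change, the boat shape of the transition state and the method to be used. It had no energy, no distance and no bond order from the calculation.

The starting material is `F[c:3]1[cH:8]cc[c:10]([O:2][CH2:4][CH:5]=[CH2:1])[cH:7]1`, an allyl ether of a benzene ring that carries a fluorine on C3. The product is `F[C:3]1=[CH:8]C=C[C:10](=[O:2])[C@@H:7]1[CH2:1][CH:5]=[CH2:4]`. Reading one against the other, the job is clear. O2-C4 breaks, which frees the allyl group from the oxygen. C7-C1 forms, which ties the other end of the allyl group to the ring carbon next to C10. C10-O2 rises to a double bond, so the ether oxygen ends up as a ketone. Within the allyl group, C4-C5 rises to a double bond while C5-C1 drops to a single bond. The six atoms C1, C5, C4, O2, C10 and C7 make up the ring of the transition state. C7 lies between C10 and the fluorine-bearing C3, and in the product it is a saturated carbon with one hydrogen, so the benzene ring is gone.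

On the barrier, the forecaster reasoned that giving up the benzene ring should be the main cost. It expected the boat shape to add a penalty over what a chair would give. The fluorine was thought to pull electron density away from the oxygen-bearing fragment, and the forecaster expected that effect to be small. On these points it guessed a high barrier for the gas phase.

On the geometry, the forecaster pictured a transition state in which the two fragments would be held apart. It expected O2-C4 to be clearly stretched, and it expected C7-C1 to be still long. Of the two distances, it guessed that C7-C1 would be the longer one. On the position of the saddle point, the forecaster reasoned that the step should cost energy because the product is a dienone without the benzene ring. It concluded that the transition state should look like the product.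

Now to what the calculation gives, geometry first. The ether bond starts with an O2-C4 distance of 1.42 Å at the reactant end of the path, and the new bond ends with a C7-C1 distance of 1.57 Å at the product end of the path. Between these ends, the saddle point shows lengths of 2.26 Å for C7-C1 and 2.18 Å for O2-C4 at the transition state. A word on terms for how far each bond has come: by bond order is meant the Wiberg bond order in the IAO basis, by charge the IAO charge, at B3LYP-D3(BJ)/def2-SVP. The calculation gives a bond order of 0.26 for O2-C4 at the transition state and a bond order of 0.34 for C7-C1. In terms of progress, O2-C4 stands at 72% of its change in bond order, while C7-C1 stands at 36% of its change in bond order. As for the sequence, along the path C7-C1 lags behind O2-C4, and the path runs in one stage. For the pair as a whole, the two forming and breaking bonds have made 54% of their change in bond order on average at the transition state. The oxygen is worth a look as well: the calculation puts -0.33 e on O2 at the reactant end of the path and -0.45 e on O2 at the transition state.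

The energies need their convention: unless something else is named, an energy here is an electronic energy at B3LYP-D3(BJ)/def2-TZVP on geometries from B3LYP-D3(BJ)/def2-SVP in the gas phase, and a barrier is counted from the reactant at its lowest located minimum. The transition state computed for this step is a boat. The calculation gives a barrier of 35.2 kcal/mol in electronic energy above the reactant at its lowest located minimum at B3LYP-D3(BJ)/def2-TZVP//B3LYP-D3(BJ)/def2-SVP in the gas phase. For the whole step it gives a reaction energy of 8.6 kcal/mol in electronic energy between the separate, relaxed molecules of the two sides at B3LYP-D3(BJ)/def2-TZVP//B3LYP-D3(BJ)/def2-SVP in the gas phase.

That leaves the four guesses, one at a time. On the height of the climb, the blind forecast of 36.5 kcal/mol for the barrier in electronic energy above the reactant at its lowest located minimum at B3LYP-D3(BJ)/def2-TZVP//B3LYP-D3(BJ)/def2-SVP in the gas phase came out 1.3 kcal/mol too high, which counts as a hit. On the new carbon-carbon bond, the blind forecast of 2.25 Å for C7-C1 at the transition state came out 0.01 Å too short, which counts as a hit. On the ether bond, the forecast of 1.95 Å for O2-C4 came out 0.23 Å too short. On where the saddle point lies along the path, the blind forecast that the transition state would be late does not hold: the saddle point is central. With the geometries unchanged, a better level, ωB97M-V/def2-TZVP, gives this step a barrier of 44.1 kcal/mol.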